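Which bonds have to be made and broken, atom by atom, in `COC(=O)C[C@H:2](C)[C:4](=O)[N:6]=[N+:1]=[N-:3]>>COC(=O)C[C@H:2](C)[N:6]=[C:4]=O.[N:1]#[N:3]`?

The step drawn here, read from left to right, is a Curtius rearrangement.

One bond forms, C2-N6, and two bonds break, C2-C4 and N6-N1. C2 passes from C4 to N6.

What is the molecule on the left? It is an acyl azide. C4 is the carbonyl carbon, and it holds C2 and the azide chain N6, N1, N3, drawn with a positive charge on N1 and a negative charge on N3. Besides C4, C2 carries a hydrogen, a methyl group and a methylene group, and that methylene group leads to a methyl ester.

What stands on the right? Two molecules: the isocyanate `COC(=O)C[C@H:2](C)[N:6]=[C:4]=O` and dinitrogen `[N:1]#[N:3]`. In the isocyanate, N6 links C2 to C4, and C4 holds its oxygen by a double bond. C4-N6 rises to a double bond. N1-N3, drawn double in the azide, is a triple bond in dinitrogen, and neither atom has a formal charge there.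

What does the drawing say of the stereocentre? C2 has the same stereo mark on both sides, with N6 in the position that C4 holds on the left.

A reaction energy is the difference between the separate, relaxed molecules of the two sides; only the level of the energy changes: the geometries are those of B3LYP-D3(BJ)/def2-SVP; the energies are electronic, in the gas phase.

At B3LYP-D3(BJ)/def2-SVP this step's reaction energy is -44.1 kcal/mol; at ωB97M-V/def2-TZVP it is -52.0 kcal/mol; that is a shift of -7.9 kcal/mol.

Within the class, over 224 counted steps, the shift has its median at -9.1 kcal/mol; -9.6 kcal/mol to -8.6 kcal/mol holds eight of ten; this step, one of those counted, lies over that span.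

For a further step in this class, take 9.1 kcal/mol off the value at B3LYP-D3(BJ)/def2-SVP, and the result estimates its reaction energy at ωB97M-V/def2-TZVP; the margin is 0.5 kcal/mol, as far as that span reaches from the median; such a margin covers the move from one level to the other and says nothing of the error left at the second.

On this step: -44.1 kcal/mol less 9.1 kcal/mol gives -53.2 kcal/mol; the value computed at ωB97M-V/def2-TZVP is -52.0 kcal/mol; 1.2 kcal/mol apart, outside the margin.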